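Look at the ring of three atoms at the saddle point, and you have the whole step in view. Which atoms carry the change? Take the labelled reaction, `C[c:3]1[n:9][nH][c:1](O)[c:7]1N>>C[C:3]1=[C:7](N)[C:1]2(O)N[N:9]12`, and read it slowly with me.

The reactant `C[c:3]1[n:9][nH][c:1](O)[c:7]1N` is a five-membered ring. C1 bears the hydroxyl group, C7 bears the amino group, C3 bears the methyl group, and N9 is the ring nitrogen that has no hydrogen of its own. Going round the ring you meet C1, C7, C3, N9 and then the nitrogen with the hydrogen, which leads back to C1. What happens to this ring? A new bond, C1-N9, forms across it. C1 and N9 are both joined to the nitrogen that carries the hydrogen. A three-membered ring appears in the product `C[C:3]1=[C:7](N)[C:1]2(O)N[N:9]12`, and beside it a four-membered ring of C1, C7, C3 and N9. In the product as drawn, C7-C3 is a double bond, and C1 holds four single bonds: to the hydroxyl oxygen, to C7, to N9 and to the nitrogen with the hydrogen.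

That is what the structures say. Now the questions that they leave open. How high is the barrier of this ring closure? How much does that number move when you keep the geometries and change the level of theory? And what does the step cost between its two ends?

Every energy needs a convention, and here it is: the level is B3LYP-D3(BJ)/def2-SVP in the gas phase and the energies are given in electronic energy, unless something else is named; a barrier is counted from the minimum at the reactant end of the path.

Now the barriers. The calculation gives them side by side: with the saddle point and the minima on both sides kept as optimised at B3LYP-D3(BJ)/def2-SVP, the barrier in electronic energy above the minimum at the reactant end of the path in the gas phase comes to 100.2 kcal/mol at B3LYP-D3(BJ)/def2-SVP, 99.5 kcal/mol at B3LYP/def2-SVP, 97.4 kcal/mol at M06-2X/def2-TZVP and 95.3 kcal/mol at ωB97M-V/def2-TZVP.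

What about the two ends of the path? For the geometry's own level the calculation gives a 77.8 kcal/mol reaction energy in electronic energy between the minima at the two ends of the path at B3LYP-D3(BJ)/def2-SVP in the gas phase. Next comes a 76.9 kcal/mol reaction energy in electronic energy between the minima at the two ends of the path at B3LYP/def2-SVP//B3LYP-D3(BJ)/def2-SVP in the gas phase. The third level in our order yields a 72.8 kcal/mol reaction energy in electronic energy between the minima at the two ends of the path at M06-2X/def2-TZVP//B3LYP-D3(BJ)/def2-SVP in the gas phase. The fourth yields a 72.2 kcal/mol reaction energy in electronic energy between the minima at the two ends of the path at ωB97M-V/def2-TZVP//B3LYP-D3(BJ)/def2-SVP in the gas phase.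

Now take the barrier again and ask how each level stands against the level of the geometry, in the same order. According to the calculation, in electronic energy in the gas phase, the change from B3LYP-D3(BJ)/def2-SVP to B3LYP/def2-SVP//B3LYP-D3(BJ)/def2-SVP moves the barrier, counted from the minimum at the reactant end of the path, by 0.7 kcal/mol, which counts as about the same. And the next level? Here, in electronic energy in the gas phase, the change from B3LYP-D3(BJ)/def2-SVP to M06-2X/def2-TZVP//B3LYP-D3(BJ)/def2-SVP lowers the barrier, counted from the minimum at the reactant end of the path, by 2.8 kcal/mol. For the remaining level the calculation finds that in electronic energy in the gas phase, the change from B3LYP-D3(BJ)/def2-SVP to ωB97M-V/def2-TZVP//B3LYP-D3(BJ)/def2-SVP lowers the barrier, counted from the minimum at the reactant end of the path, by 5.0 kcal/mol.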